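Given `C[N@@+:8](c1cc(F)cc(F)c1)([CH2:6][C:1]#[CH:4])[O-:5]>>C[N:8](c1cc(F)cc(F)c1)[O:5][CH:4]=[C:1]=[CH2:6]`, which bonds have to be made and broken, what sits at the reacting atoms, and what barrier does the calculation find for this step?

The step drawn here, read from left to right, is a [2,3] shift of propargylamine N-oxides to O-allenyl hydroxylamines.

The bond to be made is C4-O5, between the alkyne end and the oxygen, and the bond to be broken is C6-N8, between the methylene carbon and the nitrogen. C4-C1 is a triple bond in the reactant and a double bond in the product. C1-C6, a single bond in the reactant, rises to a double bond. In the reactant N8 carries four substituents: O5, a methyl group, a phenyl group with fluorine at both positions meta to N8, and the propargyl chain through C6. N8 bears the formal positive charge, O5 bears the formal negative charge, and N8 is drawn as a stereocentre. C4 bears one hydrogen, C1 bears none, and C6 bears two. In the product N8 is a neutral nitrogen with three substituents and no stereodescriptor, and O5 carries no formal charge. C4, C1 and C6 form the allene, with C1 as its middle atom, O5 on C4, and C6 as a terminal methylene group.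

Every structure stays as optimised in the gas phase; a solvent model changes the energy alone; the zero of every barrier is the reactant at its lowest located minimum; the barriers told here are electronic energies, all at B3LYP-D3(BJ)/def2-SVP. This step's barrier is 12.1 kcal/mol in the gas phase and 14.0 kcal/mol in a conductor-like polarizable continuum model of acetonitrile, and the shift is +1.9 kcal/mol. With 36 steps of this class counted, the same change of medium shifts the barrier by +2.7 kcal/mol in the median, and by +1.8 kcal/mol to +4.4 kcal/mol in eight of ten; this step belongs to those counted and lies within that span. Should a further step of the class come up, its barrier in the gas phase plus 2.7 kcal/mol stands for the one in the conductor-like model of acetonitrile, plus or minus 1.7 kcal/mol (so far does the span reach from its median); what the margin covers is the shift's spread among the counted steps, not a model's error; at 1.7 kcal/mol the margin is over half of the median's 2.7 kcal/mol: the rule says which way the barrier shifts rather than how far. With this step's own numbers the rule reads 12.1 kcal/mol plus 2.7 kcal/mol, or 14.8 kcal/mol, beside 14.0 kcal/mol computed in the conductor-like model of acetonitrile; the gap, 0.8 kcal/mol, lies inside the margin; without the 2.7 kcal/mol of the rule the gap is 1.9 kcal/mol. On the same geometries the more reliable ωB97M-V/def2-TZVP gives this step a gas-phase barrier of 21.8 kcal/mol.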